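`CC(=O)N(C)c1ccc(/[C:2](=[N:1]\C)[N:5]=[N+:7]=[N-:8])cc1`

Let us stand at the board and read the molecule outward from the reacting atoms. C2 carries an aryl ring, and that ring bears, para to C2, a nitrogen with a methyl group and an acetyl group. N1 is doubly bonded to C2 and carries a methyl group of its own. N5 also sits on C2, and it opens a chain of three nitrogens, N5, N7 and N8, with a formal plus charge on N7 and a formal minus charge on N8. Here is the step as we draw it: `CC(=O)N(C)c1ccc(/[C:2](=[N:1]\C)[N:5]=[N+:7]=[N-:8])cc1>>CC(=O)N(C)c1ccc(-[c:2]2[n:1](C)[n:8][n:7][n:5]2)cc1`.

As drawn, from left to right, this step is an azide-tetrazole ring closure.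

The end of the chain, N8, meets N1, and N1-N8 is the one new bond. The product as drawn holds a five-membered ring of one carbon and four nitrogens. The methyl group stays on N1, and the aryl ring stays on C2.

Now the questions for the board. How high is the barrier to this closure? When we say "the barrier" of this one saddle point, which number do we mean? How far does that number move when we keep the geometries and change the level?

We fix the convention now: what follows is electronic energy at ωB97M-V/def2-TZVP on geometries from B3LYP-D3(BJ)/def2-SVP in the gas phase wherever nothing else is named, with each barrier counted from the reactant at its lowest located minimum. The ring closure faces a barrier in electronic energy above the reactant at its lowest located minimum at ωB97M-V/def2-TZVP//B3LYP-D3(BJ)/def2-SVP in the gas phase that comes to 14.9 kcal/mol.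

Now we keep the same geometries and turn to the other levels. The barrier in electronic energy above the reactant at its lowest located minimum in the gas phase, always with the saddle point and the minima on both sides as optimised at B3LYP-D3(BJ)/def2-SVP, comes to 14.0 kcal/mol at B3LYP-D3(BJ)/def2-SVP, 15.0 kcal/mol at PBE0-D3(BJ)/def2-TZVP, 16.5 kcal/mol at ωB97X-D/def2-TZVP and 14.9 kcal/mol at ωB97M-V/def2-TZVP.

Each of these numbers stands at some gap from the level that produced the geometries, and we write the gaps down. On the left of the board, going from B3LYP-D3(BJ)/def2-SVP to PBE0-D3(BJ)/def2-TZVP//B3LYP-D3(BJ)/def2-SVP, in electronic energy in the gas phase, moves the barrier, counted from the reactant at its lowest located minimum, by 0.9 kcal/mol, which counts as about the same. On the right, going from B3LYP-D3(BJ)/def2-SVP to ωB97X-D/def2-TZVP//B3LYP-D3(BJ)/def2-SVP, in electronic energy in the gas phase, raises the barrier, counted from the reactant at its lowest located minimum, by 2.5 kcal/mol.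

Where does the step lead? The path shows a -18.5 kcal/mol reaction energy in electronic energy between the minima at the two ends of the path at B3LYP-D3(BJ)/def2-SVP in the gas phase. It also shows a -23.9 kcal/mol reaction energy in electronic energy between the minima at the two ends of the path at ωB97M-V/def2-TZVP//B3LYP-D3(BJ)/def2-SVP in the gas phase.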